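Bonds to make and break in `Fc1c(F)c(F)c([C:8]2=[CH:9][CH:4]=[CH:2][C@@H:5]2[SiH3:6])c(F)c1F>>Fc1c(F)c(F)c([C@@:8]2([SiH3:6])[CH:9]=[CH:4][CH:2]=[CH:5]2)c(F)c1F`: Si6-C8 forms and Si6-C5 breaks. As drawn, from left to right, this step is a [1,5]-sigmatropic shift of a silyl group around a cyclopentadiene ring. Reading the drawings: the carbon ring has five atoms on both sides of the arrow. On the left, C5 carries the silyl group and a hydrogen, and C8 carries the pentafluorophenyl ring. On the right, C8 carries both the aryl ring and the silyl group, and C5 keeps its hydrogen. The ring double bonds have to move as well: C8-C9 drops to a single bond, C4-C2 drops to a single bond, C5-C2 rises to a double bond and C9-C4 rises to a double bond. So this is one molecule rearranging, with no second partner.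

Open questions for these notes. How high is the saddle point between the two ends? Once there is a figure, what happens to it when the kind of energy changes, and from where is it counted? Does the product end lie above or below the reactant end?

Convention from here on: energies are given in electronic energy at ωB97M-V/def2-TZVP//B3LYP-D3(BJ)/def2-SVP in the gas phase, unless something else is named, and a barrier is counted from the reactant at its lowest located minimum. The starting figure for the step is a barrier of 15.4 kcal/mol in electronic energy above the reactant at its lowest located minimum at ωB97M-V/def2-TZVP//B3LYP-D3(BJ)/def2-SVP in the gas phase.

Now the ladder of energy kinds, one term at a time. Zero-point energy is the vibrational energy that a molecule keeps even in its lowest vibrational state. With that term included, the step has a barrier of 15.2 kcal/mol in electronic energy with zero-point energy above the reactant at its lowest located minimum at ωB97M-V/def2-TZVP//B3LYP-D3(BJ)/def2-SVP in the gas phase. Going from electronic energy to electronic energy with zero-point energy at B3LYP-D3(BJ)/def2-SVP in the gas phase moves the barrier, counted from the reactant at its lowest located minimum, by 0.2 kcal/mol, which counts as about the same. Enthalpy is the next rung, and here the calculation has a barrier of 14.7 kcal/mol in enthalpy above the reactant at its lowest located minimum at ωB97M-V/def2-TZVP//B3LYP-D3(BJ)/def2-SVP in the gas phase. Going from electronic energy to enthalpy at B3LYP-D3(BJ)/def2-SVP in the gas phase moves the barrier, counted from the reactant at its lowest located minimum, by 0.7 kcal/mol, which counts as about the same. On the free-energy rung, the harmonic treatment gives a barrier of 16.2 kcal/mol in free energy (harmonic, 1 atm) above the reactant at its lowest located minimum at ωB97M-V/def2-TZVP//B3LYP-D3(BJ)/def2-SVP in the gas phase. Going from electronic energy to free energy (harmonic, 1 atm) at B3LYP-D3(BJ)/def2-SVP in the gas phase moves the barrier, counted from the reactant at its lowest located minimum, by 0.8 kcal/mol, which counts as about the same. Treating the low modes after Grimme brings a barrier of 16.0 kcal/mol in free energy (low modes after Grimme, 1 atm) above the reactant at its lowest located minimum at ωB97M-V/def2-TZVP//B3LYP-D3(BJ)/def2-SVP in the gas phase.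

Then the standard state. For the harmonic treatment, the step has a barrier of 16.2 kcal/mol in free energy (harmonic, 1 M) above the reactant at its lowest located minimum at ωB97M-V/def2-TZVP//B3LYP-D3(BJ)/def2-SVP in the gas phase. With the low modes after Grimme, it has a barrier of 16.0 kcal/mol in free energy (low modes after Grimme, 1 M) above the reactant at its lowest located minimum at ωB97M-V/def2-TZVP//B3LYP-D3(BJ)/def2-SVP in the gas phase.

Now the zero of the count. Every barrier so far starts from the reactant at its lowest located minimum. The minimum at the reactant end of the path is a starting point of its own. On that count, the step has a barrier of 15.4 kcal/mol in electronic energy above the minimum at the reactant end of the path at ωB97M-V/def2-TZVP//B3LYP-D3(BJ)/def2-SVP in the gas phase.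

Where does the step lead? The step has an 8.9 kcal/mol reaction energy in electronic energy between the minima at the two ends of the path at B3LYP-D3(BJ)/def2-SVP in the gas phase. The path shows a 6.9 kcal/mol reaction energy in electronic energy between the minima at the two ends of the path at ωB97M-V/def2-TZVP//B3LYP-D3(BJ)/def2-SVP in the gas phase.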